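`Cc1ccc(C(=O)[N:2]=[S@@:6](C)[CH2:3][CH3:5])cc1`

A: S6 bears a methyl group, the ethyl chain through C3 and C5, and N2, to which it is drawn doubly bonded, and N2 bears an acyl group with a methyl-substituted benzene ring: `Cc1ccc(C(=O)[N:2]=[S@@:6](C)[CH2:3][CH3:5])cc1>>[CH2:5]=[CH2:3].Cc1ccc(C(=O)[NH:2][S:6]C)cc1`.

B: Which atoms take part?

A: H5 sits on C5, C5 sits on C3, and C3 sits on S6. On the right, the former H5 stands on N2, while C5 and C3 stand apart as ethylene. So H5-N2 forms, H5-C5 breaks, C3-S6 breaks, N2-S6 drops to a single bond, and C5-C3 rises to a double bond. The methyl group stays on S6, and the acyl group stays on N2.

B: As drawn, from left to right, this step is a syn elimination of a sulfilimine over five centres, the nitrogen taking the beta hydrogen, giving an alkene and a sulfenamide.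

A: What would one expect from these structures alone?

B: The forecaster reasoned that the hydrogen transfer and the loss of sulfur would have to run in concert through a single transition state with no intermediate, so the path should run in one stage. The forecaster argued that the acyl group would make N2 a weaker base. It reasoned that negative charge on the unactivated C5 would be poorly accommodated. The forecaster concluded that both features would push the barrier up.

A: And the sequence?

B: The forecaster expected the light H5 to move first, with H5-C5 stretched while C3-S6 would only have begun to lengthen. It judged that bond making and bond breaking would both be partly advanced, so the transition state should sit centrally.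

A: Two conventions, then. Energies are given in electronic energy at B3LYP-D3(BJ)/def2-SVP in the gas phase, unless something else is named, and a barrier is counted from the minimum at the reactant end of the path. By bond order is meant the Wiberg bond order in the IAO basis.

B: Look at H5, C3 and S6.

A: At 1% of the stretch of the path in which the bonds change the electronic energy at B3LYP-D3(BJ)/def2-SVP in the gas phase is 10.0 kcal/mol above the minimum at the reactant end of the path, with H5-N2 at 2.06 Å (bond order 0.04), H5-C5 at 1.10 Å (0.90), C3-S6 at 1.90 Å (0.88).

B: Where does the transition state lie?

A: The transition state comes at 54% of the stretch of the path in which the bonds change. The blind forecast that the transition state would be central holds: the three forming and breaking bonds have made 46% of their change in bond order at the transition state, on average: by that measure (under 40% early, over 60% late) it is central; where it lies on the way, in per cent of the stretch, is another measure.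

B: Do H5-C5 and H5-N2 change together or one after the other?

A: Along the path H5-C5 and H5-N2 change together. As for H5-C5 and C3-S6, the blind forecast that H5-C5 would change before C3-S6 along the path stays open: the calculation does not settle it.

B: And the shape of the path?

A: The forecast that the path would run in one stage holds: along the path the bonds change in one stage.

B: How high is the barrier?

A: For the barrier the calculation finds a barrier of 35.0 kcal/mol in electronic energy above the minimum at the reactant end of the path at ωB97M-V/def2-TZVP//B3LYP-D3(BJ)/def2-SVP in the gas phase. Next comes a barrier of 24.1 kcal/mol in electronic energy above the minimum at the reactant end of the path at B3LYP-D3(BJ)/def2-SVP in the gas phase. The blind forecast of 30.0 kcal/mol for the barrier in electronic energy above the minimum at the reactant end of the path at B3LYP-D3(BJ)/def2-SVP in the gas phase lies 5.9 kcal/mol over the calculated value.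

B: And H5, C3 and S6 further along the path?

A: At 98% of the stretch of the path in which the bonds change the electronic energy at B3LYP-D3(BJ)/def2-SVP in the gas phase is 1.8 kcal/mol above the minimum at the reactant end of the path, with H5-N2 at 1.03 Å (bond order 0.84), H5-C5 at 1.99 Å (0.05), C3-S6 at 2.76 Å (0.09). At 98% of that stretch the path is not yet at its end: the energy there lies 6.9 kcal/mol above the minimum at the product end of the path. The calculation gives a -5.1 kcal/mol reaction energy in electronic energy between the minima at the two ends of the path at B3LYP-D3(BJ)/def2-SVP in the gas phase.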